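`F[C:1]1=[CH:4]CCC1.C1CC1[C:9](=[O:2])[O:5][OH:7]`

C1 carries a fluorine and C4 a single hydrogen, and the two carbons are joined by the double bond. That double bond sits in a five-membered ring closed by three methylene groups. On the other partner, a cyclopropyl ring stands on C9. C9 is double-bonded to O2 and single-bonded to O5, O5 is joined to O7, and O7 holds H7. The step as drawn is `F[C:1]1=[CH:4]CCC1.C1CC1[C:9](=[O:2])[O:5][OH:7]>>F[C@:1]12CCC[C@H:4]1[O:7]2.C1CC1[C:9]([OH:2])=[O:5]`. The step drawn here, read from left to right, is an epoxidation of an alkene by a peracid (the Prilezhaev reaction).

In the drawing, O7 leaves O5 and ends up bonded to both C1 and C4, closing a new ring. H7 leaves O7 for O2. So C1-O7, C4-O7 and H7-O2 form, while O7-H7 and O7-O5 break.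

The forecaster reasoned that fluorine would pull electrons through the sigma framework and push them back through the pi system. It concluded that C4, the carbon remote from fluorine, should be the richer end of the double bond and would be attacked first by the electrophilic O7. The forecaster expected H7 to move only once O7-O5 had essentially broken and O2 had become basic enough to take it. C4-O7 should therefore change before H7-O2. A hydrogen shift delayed like that should give a path in two stages, with oxygen transfer and peroxide cleavage first and the move of H7 to O2 second. The forecaster expected a transition state central on the way. The forecaster argued that the cyclopropyl group on C9 would slightly weaken the peracid as an electrophile and that fluorine would slightly deactivate the alkene. It guessed a figure for the barrier from those effects and from the alkyl groups on the ring.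

Now to the calculation. The level is B3LYP-D3(BJ)/def2-SVP in the gas phase, the energies are given in electronic energy and a barrier is counted from the complex of the two partners, unless something else is named. By bond order is meant the Wiberg bond order in the IAO basis, by charge the IAO charge.

Look at O7 and its contacts with C1, C4, H7 and O5. 2% into the stretch of the path in which the bonds change, the electronic energy at B3LYP-D3(BJ)/def2-SVP in the gas phase stands at 7.7 kcal/mol above the complex of the two partners; C1-O7 is 2.46 Å long (bond order 0.04), C4-O7 is 2.43 Å long (0.05), H7-O2 is 1.72 Å long (0.11), O7-H7 is 0.99 Å long (0.74), O7-O5 is 1.49 Å long (0.90).

Where does the transition state lie along this stretch? 39% of the stretch of the path in which the bonds change lies before the transition state. The blind forecast that the transition state would be central does not hold: judged by how far the bond changes have come at the transition state, 27% on average (under 40% early, over 60% late), the transition state is early; the per cent of the stretch says where it lies on the way, which is another measure.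

How high is the climb to it? The climb comes out as a barrier of 25.7 kcal/mol above the complex of the two partners, in electronic energy at ωB97M-V/def2-TZVP//B3LYP-D3(BJ)/def2-SVP in the gas phase. The path's own figure is a barrier of 16.2 kcal/mol above the complex of the two partners, in electronic energy at B3LYP-D3(BJ)/def2-SVP in the gas phase. The blind forecast of 16.0 kcal/mol for the barrier in electronic energy above the complex of the two partners at B3LYP-D3(BJ)/def2-SVP in the gas phase proved 0.2 kcal/mol too low, which counts as a hit.

In what order do the bonds move? Along the path O7-O5 changes before H7-O2. For the peroxide link, O7-O5 has made half of its change by 40% of the stretch of the path in which the bonds change. Turning to the carbon side, C4-O7 has made half of its change by 51% of that stretch. As for the hydrogen, along the path H7-O2 and O7-H7 change together. Concerning C4-O7 and H7-O2, the blind forecast that C4-O7 would change before H7-O2 along the path holds: along the path C4-O7 changes before H7-O2. On the shape of the path, the forecast that the path would run in two stages does not hold: the path has a single stage.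

Now read C1-O7, C4-O7 and O7-O5 once more. 51% into the stretch of the path in which the bonds change, the electronic energy at B3LYP-D3(BJ)/def2-SVP in the gas phase stands at 15.1 kcal/mol above the complex of the two partners; C1-O7 is 2.02 Å long (bond order 0.34), C4-O7 is 1.95 Å long (0.44), H7-O2 is 1.57 Å long (0.19), O7-H7 is 1.03 Å long (0.67), O7-O5 is 1.96 Å long (0.37).

The path goes on beyond the point at 51% of that stretch: the energy there is still 75.3 kcal/mol above the minimum at the product end of the path. The calculation gives a reaction energy of -60.2 kcal/mol between the minima at the two ends of the path, in electronic energy at B3LYP-D3(BJ)/def2-SVP in the gas phase.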